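`O=C[c:8]1[cH:2][nH:1][nH:3]1`

One bond has to break in this step, N1-N3, and no new bond has to be made. The reactant `O=C[c:8]1[cH:2][nH:1][nH:3]1` is drawn as a four-membered ring in which the two nitrogen atoms N1 and N3 each carry a hydrogen, C2 carries a hydrogen and C8 carries the formyl group. The product `[H]/[N:1]=[CH:2]\[C:8](C=O)=[N:3]/[H]` is an open chain. Once the nitrogen-nitrogen link is gone, C2-N1 rises to a double bond, C8-N3 rises to a double bond, and C2-C8 drops to a single bond. The formyl group on C8 is drawn the same on both sides and takes no part in the list of changing bonds. At the saddle point the reacting atoms form a ring of four atoms: N1, C2, C8 and N3.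

The saddle point and the minima on both sides of it were optimised at B3LYP-D3(BJ)/def2-SVP; every other level enters as a single point on those structures. Two questions are then open. How high is the barrier to opening the ring? And how far does the answer depend on the level at which the energy is evaluated?

A convention is needed at this point: what follows is electronic energy at B3LYP-D3(BJ)/def2-SVP in the gas phase wherever nothing else is named, with each barrier counted from the minimum at the reactant end of the path. For the barrier itself, the barrier in electronic energy above the minimum at the reactant end of the path in the gas phase, always with the saddle point and the minima on both sides as optimised at B3LYP-D3(BJ)/def2-SVP, comes to 36.3 kcal/mol at B3LYP-D3(BJ)/def2-SVP, 36.9 kcal/mol at B3LYP/def2-SVP and 39.0 kcal/mol at M06-2X/def2-TZVP.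

The reaction energies form a separate matter. The geometry's own level yields a reaction energy of -33.1 kcal/mol in electronic energy between the minima at the two ends of the path at B3LYP-D3(BJ)/def2-SVP in the gas phase. Next in the order of names comes a reaction energy of -32.3 kcal/mol in electronic energy between the minima at the two ends of the path at B3LYP/def2-SVP//B3LYP-D3(BJ)/def2-SVP in the gas phase. The third value is a reaction energy of -32.5 kcal/mol in electronic energy between the minima at the two ends of the path at M06-2X/def2-TZVP//B3LYP-D3(BJ)/def2-SVP in the gas phase.

What remains is each shift against the geometry's own level, for this one saddle point only. In electronic energy in the gas phase, the change from B3LYP-D3(BJ)/def2-SVP to B3LYP/def2-SVP//B3LYP-D3(BJ)/def2-SVP moves the barrier, counted from the minimum at the reactant end of the path, by 0.6 kcal/mol, which counts as about the same. In electronic energy in the gas phase, the change from B3LYP-D3(BJ)/def2-SVP to M06-2X/def2-TZVP//B3LYP-D3(BJ)/def2-SVP raises the barrier, counted from the minimum at the reactant end of the path, by 2.8 kcal/mol.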